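What sits on the reacting atoms? Nothing further can be asked until that is settled, so start from the drawing: `[CH:8]#[N+:4][S-:3].C[C:6](C)=[CH:9]c1c(F)c(F)c(F)c(F)c1F>>C[C:6]1(C)[CH:8]=[N:4][S:3][C@@H:9]1c1c(F)c(F)c(F)c(F)c1F`. On the left, C8 carries one hydrogen and a triple bond to N4. N4 is drawn with a positive charge, and S3, at the other end of the chain, with a negative one. On the alkene, C6 carries two methyl groups, while C9 carries one hydrogen and a benzene ring with five fluorine atoms.

What has to change? Two bonds form, C8-C6 and S3-C9. C6-C9 drops to a single bond, and C8-N4 is drawn triple on the left and double on the right. The product holds a five-membered ring of C6, C8, N4, S3 and C9, in which C6 has four carbon neighbours. As drawn, from left to right, this step is a 1,3-dipolar cycloaddition of a nitrile sulfide to an alkene.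

Where do the structures themselves come from? The saddle point and the minima on both sides were optimised at B3LYP-D3(BJ)/def2-SVP, and every other level here is a single point on those geometries. Two things remain open. How high is the barrier at the level of the geometry, and what does each single point make of it?

Energies are given in electronic energy at B3LYP-D3(BJ)/def2-SVP in the gas phase, unless something else is named, and a barrier is counted from the separated molecules. The calculation finds a 5.6 kcal/mol barrier in electronic energy above the separated molecules at B3LYP-D3(BJ)/def2-SVP in the gas phase. A sceptic next takes the dispersion term out of that level, and the step then has a 14.9 kcal/mol barrier in electronic energy above the separated molecules at B3LYP/def2-SVP//B3LYP-D3(BJ)/def2-SVP in the gas phase. What of a level with another name? One single point yields a 10.4 kcal/mol barrier in electronic energy above the separated molecules at M06-2X/6-31G(d)//B3LYP-D3(BJ)/def2-SVP in the gas phase. The next comes out as an 8.2 kcal/mol barrier in electronic energy above the separated molecules at PBE0-D3(BJ)/def2-TZVP//B3LYP-D3(BJ)/def2-SVP in the gas phase. A final pair uses one functional on two basis sets, with a 10.6 kcal/mol barrier in electronic energy above the separated molecules at ωB97X-D/def2-SVP//B3LYP-D3(BJ)/def2-SVP in the gas phase and a 13.7 kcal/mol barrier in electronic energy above the separated molecules at ωB97X-D/def2-TZVP//B3LYP-D3(BJ)/def2-SVP in the gas phase.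

And the far end of the step, the finished ring set against the two starting molecules? The level of the geometry has a -42.0 kcal/mol reaction energy in electronic energy between the separate, relaxed molecules of the two sides at B3LYP-D3(BJ)/def2-SVP in the gas phase. With the dispersion term removed, the figure is a -32.0 kcal/mol reaction energy in electronic energy between the separate, relaxed molecules of the two sides at B3LYP/def2-SVP//B3LYP-D3(BJ)/def2-SVP in the gas phase. The single points then give a -47.3 kcal/mol reaction energy in electronic energy between the separate, relaxed molecules of the two sides at M06-2X/6-31G(d)//B3LYP-D3(BJ)/def2-SVP in the gas phase and a -48.6 kcal/mol reaction energy in electronic energy between the separate, relaxed molecules of the two sides at PBE0-D3(BJ)/def2-TZVP//B3LYP-D3(BJ)/def2-SVP in the gas phase. The final pair gives a -48.0 kcal/mol reaction energy in electronic energy between the separate, relaxed molecules of the two sides at ωB97X-D/def2-SVP//B3LYP-D3(BJ)/def2-SVP in the gas phase and a -45.2 kcal/mol reaction energy in electronic energy between the separate, relaxed molecules of the two sides at ωB97X-D/def2-TZVP//B3LYP-D3(BJ)/def2-SVP in the gas phase.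

How large, then, is each shift in the barrier, and in which direction? Start with the one term that can be isolated: at B3LYP-D3(BJ)/def2-SVP, in electronic energy, the D3(BJ) dispersion term lowers the barrier, counted from the separated molecules, by 9.3 kcal/mol. Now the single points, in the same sequence as before. For the next level, set against B3LYP-D3(BJ)/def2-SVP, M06-2X/6-31G(d)//B3LYP-D3(BJ)/def2-SVP raises the barrier, counted from the separated molecules, by 4.9 kcal/mol, both in electronic energy in the gas phase. Taking the one after it, set against B3LYP-D3(BJ)/def2-SVP, PBE0-D3(BJ)/def2-TZVP//B3LYP-D3(BJ)/def2-SVP raises the barrier, counted from the separated molecules, by 2.6 kcal/mol, both in electronic energy in the gas phase. Of the final pair, the small basis set comes up for inspection now: set against B3LYP-D3(BJ)/def2-SVP, ωB97X-D/def2-SVP//B3LYP-D3(BJ)/def2-SVP raises the barrier, counted from the separated molecules, by 5.0 kcal/mol, both in electronic energy in the gas phase. That leaves one check on the list, and set against B3LYP-D3(BJ)/def2-SVP, ωB97X-D/def2-TZVP//B3LYP-D3(BJ)/def2-SVP raises the barrier, counted from the separated molecules, by 8.2 kcal/mol, both in electronic energy in the gas phase.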